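I start with what is drawn. One member is `C[C:1]#[N+:3][CH2-:9].c1csc([C:4]#[CH:5])c1>>C[C:1]1=[N:3][CH2:9][C:4](c2cccs2)=[CH:5]1`. The other is `C[C:1]#[N+:3][CH2-:9].CS[C:4]#[CH:5]>>CS[C:4]1=[CH:5][C:1](C)=[N:3][CH2:9]1`. The partner with the methyl group is the same in both: the methyl group sits on C1, then comes N3, then the methylene end C9. The alkyne is what varies. Its terminal carbon C5 carries a hydrogen. Its other carbon, C4, carries a 2-thienyl ring in one member and a methylthio group in the other. Two bonds form, C1-C5 and C9-C4. C4 is one of the atoms that takes a new bond. The varied group therefore sits directly on a reacting atom. The product has a five-membered ring.

What should that group do? The forecaster pictured a strongly nucleophilic dipole with C9 as its electron-rich end. It reasoned that such a dipole would need an alkyne with a low-lying empty orbital. The forecaster expected the 2-thienyl ring to extend the alkyne pi system and lower that orbital. The forecaster expected the sulfur of the methylthio group to push its lone pair into the triple bond and make the alkyne a poor acceptor. The forecaster concluded that the 2-thienyl member would have the lower barrier by a clear margin.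

The setting, unless another is named: electronic energy, ωB97M-V/def2-TZVP//B3LYP-D3(BJ)/def2-SVP, the gas phase, with a barrier measured from the separated molecules. The blind forecast that the 2-thienyl member would have the lower barrier does not hold: the barrier in electronic energy above the separated molecules at ωB97M-V/def2-TZVP//B3LYP-D3(BJ)/def2-SVP in the gas phase for the 2-thienyl member, 8.2 kcal/mol, is higher than that for the methylthio member, 4.8 kcal/mol. Now the size of the gap. The blind forecast of 2.5 kcal/mol for the gap by which the 2-thienyl member would lie below the other, both barriers taken in electronic energy above the separated molecules at ωB97M-V/def2-TZVP//B3LYP-D3(BJ)/def2-SVP in the gas phase, came out 5.9 kcal/mol too large. I fix the difference from one member to the other: the barrier in electronic energy above the separated molecules at ωB97M-V/def2-TZVP//B3LYP-D3(BJ)/def2-SVP in the gas phase of the 2-thienyl member lies 3.4 kcal/mol above that of the methylthio member.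

Now I go to the transition states. By bond order is meant the Wiberg bond order in the IAO basis, at B3LYP-D3(BJ)/def2-SVP. I begin with C9-C4, the bond that closes on the carbon bearing the group. The 2-thienyl member has 2.35 Å for C1-C5 and 2.66 Å for C9-C4 at the transition state of the 2-thienyl member. The methylthio member has 2.39 Å for C1-C5 and 2.68 Å for C9-C4 at the transition state of the methylthio member. The two members are about the same in the C9-C4 distance, the mean share of their change in bond order that the two forming bonds have made and the synchronicity, all at the transition state. Then I take C1-C5, at the terminal carbon. C1-C5 at the transition state of the 2-thienyl member, 2.35 Å, is shorter than that bond at the transition state of the methylthio member, 2.39 Å. I place both saddle points on the path: the transition state is early in both members.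

I move on to where the step ends, at the two rings. The reaction energy in electronic energy between the separate, relaxed molecules of the two sides at ωB97M-V/def2-TZVP//B3LYP-D3(BJ)/def2-SVP in the gas phase for the 2-thienyl member, -98.8 kcal/mol, is higher than that for the methylthio member, -100.2 kcal/mol. One more pair of barriers remains, at the level of the geometries. The barrier in electronic energy above the separated molecules at B3LYP-D3(BJ)/def2-SVP in the gas phase for the 2-thienyl member, 4.7 kcal/mol, is higher than that for the methylthio member, 1.9 kcal/mol.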